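On seeing the structures, the forecaster thought that nothing about this step would be easy. The reactants are `CC(C)=N` and `CNNO`, and with labels the whole step is `C[C:1](=N)[CH3:7].CN[NH:6][OH:5]>>[H]/N=[C:1](/C)[N@@H+:6](NC)[O-:5].[CH4:7]`. Read off the drawing, four bonds change. N6-C1 forms and H5-C7 forms. C7-C1 breaks and O5-H5 breaks. The products are `[H]/N=[C:1](/C)[N@H+:6]([O-:5])NC`, drawn with a positive formal charge on N6 and a negative one on O5, and methane, `[CH4:7]`. The reacting atoms C1, C7, H5, O5 and N6 make up a ring of five atoms at the transition state.

The forecaster reasoned that a methyl group should be a very poor leaving group from a trigonal carbon. It reasoned that the methyl carbon could depart only as a carbanion-like fragment, and that this fragment would have to take up the hydroxyl hydrogen in the same motion. The oxygen was expected to be stranded as an anionic oxide next to a cationic nitrogen. In the forecaster's view such charge separation should be costly without a surrounding medium, and the imine nitrogen was expected to offer too little compensation for the cleavage of a carbon-carbon sigma bond. The forecaster judged the release of methane to be the only strongly favourable element. From these reasons it expected a barrier of unusual height.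

On the geometry, the forecaster argued that the new carbon-nitrogen bond should be well developed at the saddle point, since the nucleophile would have to build up charge at the imine carbon before the methyl group could leave. The oxygen-hydrogen bond was expected to be substantially stretched, with the hydrogen expected to be partly handed over to the methyl carbon. The forecaster concluded that carbon-carbon cleavage and charge separation would dominate the saddle point, so that the transition state should be late.

Now the geometry from the calculation. The saddle point shows lengths of 1.86 Å for N6-C1 and 1.44 Å for H5-C7 and 2.24 Å for C7-C1 and 1.16 Å for O5-H5 at the transition state. To judge what these distances mean for the bonding, a convention is needed: bond orders are Wiberg bond orders in the IAO basis and charges are IAO charges, at B3LYP-D3(BJ)/def2-SVP on the data set's geometries. For the two forming bonds, the bond order of N6-C1 at the transition state, 0.49, is larger than that of H5-C7, 0.37. For the two breaking bonds, the bond order of C7-C1 at the transition state, 0.36, is smaller than that of O5-H5, 0.49. Expressed as shares of the change in bonding, N6-C1 has made 58% of its change in bond order at the transition state, and H5-C7 has made 38% of its change in bond order. On the breaking side, C7-C1 has made 64% of its change in bond order, and O5-H5 has made 43% of its change in bond order. Two comparisons can be stated: at the transition state, H5-C7 is less advanced than C7-C1, and C7-C1 is further along than O5-H5 at the transition state. Over the whole set, the four forming and breaking bonds have made 51% of their change in bond order on average at the transition state, and the calculation gives a synchronicity of 0.86 at the transition state. The charges at the methyl fragment and its hydrogen partner are the next thing to ask about: the calculation gives C7 with a charge of -0.64 e at the transition state and H5 with a charge of 0.28 e. For the oxygen and the attacking nitrogen it gives O5 with a charge of -0.49 e and N6 with a charge of 0.09 e.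

The question of height needs a convention as well: energies are given in electronic energy at B3LYP-D3/TZVP in the gas phase, unless something else is named, and a barrier is counted from the separate reactants, each as the data set optimised it on its own. The energies are the RGD1 data set's own, at B3LYP-D3/TZVP; the set assigned the saddle point to this reaction with a trained classifier and reports no path followed from it at a DFT level; bond orders and charges are ours, at B3LYP-D3(BJ)/def2-SVP on the data set's geometries. For the forward direction the calculation gives a barrier in electronic energy at B3LYP-D3/TZVP in the gas phase (above the separate reactants, each as the data set optimised it on its own) that comes to 71.8 kcal/mol. Between the two sides it gives a reaction energy in electronic energy at B3LYP-D3/TZVP in the gas phase (between the molecules of the two sides, each as the data set optimised it on its own) that comes to 13.6 kcal/mol. For the back reaction it gives a reverse barrier of 58.2 kcal/mol in electronic energy at B3LYP-D3/TZVP in the gas phase (above the separate products, each as the data set optimised it on its own).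

The verdicts can then be taken item by item. On the height: the blind forecast of 58.0 kcal/mol for the barrier in electronic energy at B3LYP-D3/TZVP in the gas phase (above the separate reactants, each as the data set optimised it on its own) lies 13.8 kcal/mol under the calculated value. On the new carbon-nitrogen bond: the blind forecast of 1.70 Å for N6-C1 at the transition state is 0.16 Å shorter than the calculated value. On the hydroxyl bond: the forecast of 1.30 Å for O5-H5 is 0.14 Å longer than the calculated value and counts as a hit. On the position of the saddle point: the blind forecast that the transition state would be late does not hold: this is a central transition state.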